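`c1ccc([C:4](/[CH:8]=[CH:3]\[CH:9]=[CH2:7])=[CH2:5])nc1`

A: One group differs between the two open chains: the substituent on C4. It is 2-pyridyl in `[CH2:7]=[CH:9]/[CH:3]=[CH:8]\[C:4](=[CH2:5])c1ccccn1` and phenoxy in `C=C/C=C\C(=C)Oc1ccccc1`. The remaining atoms of the chain are identical.

B: Where does C4 stand relative to the reacting atoms?

A: The step is `c1ccc([C:4](/[CH:8]=[CH:3]\[CH:9]=[CH2:7])=[CH2:5])nc1>>c1ccc([C:4]2=[CH:8][CH:3]=[CH:9][CH2:7][CH2:5]2)nc1`, and the phenoxy member has the same labels. The product carries a six-membered ring. C7-C5 is the one new bond, and C4 is bonded to C5. C4 gains no new neighbour of its own, yet it sits on two bonds that change: C4-C5 drops to a single bond and C8-C4 rises to a double bond. The group therefore stands on an atom next to the bond that forms.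

B: That leaves three open questions. Does swapping the group touch the barrier? Does it alter the forming bond at the saddle point? Does it shift where the step ends? Start with the barrier.

A: Barriers are counted from the reactant at its lowest located minimum; unless something else is named they are given in electronic energy, in the gas phase, at ωB97M-V/def2-TZVP//B3LYP-D3(BJ)/def2-SVP. In the calculation, going from the phenoxy member to the 2-pyridyl member lowers the barrier in electronic energy above the reactant at its lowest located minimum at ωB97M-V/def2-TZVP//B3LYP-D3(BJ)/def2-SVP in the gas phase by 2.3 kcal/mol, from 29.3 kcal/mol to 27.0 kcal/mol.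

B: Now the two saddle points. The new bond closes onto C5, right beside the group. How long is C7-C5 in each member?

A: C7-C5 at the transition state of the phenoxy member, 2.27 Å, and that bond at the transition state of the 2-pyridyl member, 2.28 Å, are about the same.

B: And where does each saddle point stand between the two ends of the path?

A: The bond orders are of Wiberg's kind, in the IAO basis, at B3LYP-D3(BJ)/def2-SVP. For the position on the path, the transition state is central in both members.

B: Where does each step end?

A: The reaction energy in electronic energy between the separate, relaxed molecules of the two sides at ωB97M-V/def2-TZVP//B3LYP-D3(BJ)/def2-SVP in the gas phase for the 2-pyridyl member, -23.8 kcal/mol, is lower than that for the phenoxy member, -21.7 kcal/mol.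

B: And the two barriers with the energies taken from the geometry calculations themselves?

A: There, the barrier in electronic energy above the reactant at its lowest located minimum at B3LYP-D3(BJ)/def2-SVP in the gas phase for the 2-pyridyl member, 23.3 kcal/mol, is lower than that for the phenoxy member, 26.9 kcal/mol.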